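How high is the barrier for this step, and where does the energy stand once it is over? The step as drawn: `COc1ccccc1-c1nnc(Nc2ccc(CC(N)=O)[c:7]c2OC[CH:1]=[CH2:9])c2c1CCC2>>COc1ccccc1-c1nnc(Nc2ccc(CC(N)=O)[c:7]3c2OC[CH:1][CH2:9]3)c2c1CCC2`

The drawing shows a six-membered ring closure by an aryl radical on an allyl group.

Reading the reactant: C7 is a ring carbon with an open valence and no hydrogen. One neighbour of C7 carries the side chain ending in a primary amide; the other neighbour carries the oxygen of the allyl ether. From that oxygen the chain runs through a methylene to C1, and C1 is double-bonded to the terminal carbon C9. The next ring carbon round from the oxygen carries the amine nitrogen that links the aryl ring to the rest of the molecule.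

Which bonds change? C9-C7 forms, closing the new ring. C9-C1 becomes single, and in the product the open valence sits on C1.

For the alkene, the computation returns C9-C1 of length 1.32 Å at the reactant end of the path. How close are C7 and C9 at the saddle, and has the double bond stretched? The optimised structure has a C9-C7 distance of 2.33 Å at the saddle point, alongside C9-C1 measuring 1.34 Å at the transition state. The new ring of the product carries a C9-C7 distance of 1.51 Å at the product end of the path and C9-C1 measuring 1.48 Å at the path's product end.

Now the energy. One convention: the zero is the minimum on the reactant side, in gas-phase free energy (298 K, 1 atm, low modes after Grimme). The source of both energies and geometries is OrbMol v2, a neural network potential. The climb comes out as a barrier of 7.8 kcal/mol. The step closes with a -37.1 kcal/mol reaction energy, from start to end of the path. The path began from a single starting conformer. The potential was fitted to ωB97M-V with def2-TZVPD.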